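Question: what happens to the bonds in the step `O=c1o[cH:4][cH:3][cH:2][cH:7]1.Fc1c(F)c(F)c([CH:8]=[CH2:9])c(F)c1F>>O=C1O[C@H:4]2[CH:3]=[CH:2][C@@H:7]1[CH2:9][C@H:8]2c1c(F)c(F)c(F)c(F)c1F`, and what barrier does the calculation give for it?

Two bonds have to be made, C7-C9 and C4-C8. Nothing has to be broken outright, and the remaining changes are changes of bond order.

One reactant, `O=c1[cH:7][cH:2][cH:3][cH:4]o1`, is a six-membered ring of five carbons and one oxygen. The ring oxygen is bonded to C4 on one side and to the carbonyl carbon on the other, and the carbonyl carbon is bonded to C7. The four atoms C4, C3, C2 and C7 make up the diene, with C4 and C7 as its ends. Drawn with localised bonds, this ring has double bonds between C3 and C4 and between C2 and C7, and a single bond between C2 and C3.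

The other reactant, `[CH2:9]=[CH:8]c1c(F)c(F)c(F)c(F)c1F`, is a vinyl group on a pentafluorophenyl ring. C8 bears that ring and one hydrogen, and C9 is the methylene end.

The pairing of the ends is fixed by the labels: C9 bonds to C7, the ring carbon beside the carbonyl carbon, and C8 bonds to C4, the ring carbon beside the oxygen. C7-C2 drops to a single bond. C3-C4 drops to a single bond. C9-C8 drops to a single bond. C2-C3 rises to a double bond.

The result is the bicyclic product `O=C1O[C@H:4]2[CH:3]=[CH:2][C@@H:7]1[CH2:9][C@H:8]2c1c(F)c(F)c(F)c(F)c1F`. Its bridgeheads are C4 and C7, and three bridges of two atoms each join them: the ring oxygen with the carbonyl carbon, C3 with C2, and C8 with C9. In this product C4 is bonded to the ring oxygen, C3, C8 and one hydrogen, while C7 is bonded to the carbonyl carbon, C2, C9 and one hydrogen. Three carbons are drawn with a defined configuration: C4, C7 and C8.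

Each number in a solvent rests on single points at the gas-phase geometries, in electronic energy at B3LYP-D3(BJ)/def2-SVP, and is set against the gas phase; the barrier is counted from the complex of the two partners; up to 0.5 kcal/mol counts as about the same.

For this step the calculation finds a barrier of 24.4 kcal/mol in the gas phase.

For acetonitrile, the conductor-like model lowers the barrier by 1.5 kcal/mol; SMD lowers it by 1.9 kcal/mol.

For toluene, the conductor-like model lowers the barrier by 0.8 kcal/mol; SMD lowers it by 1.0 kcal/mol.

In the conductor-like model the barrier comes out 0.7 kcal/mol lower in acetonitrile than in toluene.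

The charges are IAO charges.

The labelled atoms are the ring carbons C2, C3, C4 and C7 and the vinyl carbons C8 and C9, and the bonds that change at them are C7-C9 and C4-C8, which form, and C2-C3, C7-C2, C3-C4 and C9-C8, which change their bond order.

Signs aside, the labelled atoms bear about as much charge at the transition state as at the reactant end of the path.

Take 100 steps computed alike whose labelled atoms bear about as much charge, signs aside, at the transition state: acetonitrile in the conductor-like model lowers the barrier in 47 of them, leaves it about the same in 35 and raises it in 18; this step is among the 47 with the lower barrier; in SMD acetonitrile lowers this step's barrier.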